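`C[C:1](C)=[CH2:3].N[N:5](O)[CH:4]=O`

Which bonds have to be made and which broken among C1, C3, C4 and N5 in `C[C:1](C)=[CH2:3].N[N:5](O)[CH:4]=O>>C[C:1](C)([CH:4]=O)[CH2:3][N:5](N)O`? The class of this step gathers steps that start from two molecules, drawn from a public data set and recomputed alike, in each of which, as here, a carbon-carbon bond forms, a carbon-nitrogen bond forms, a carbon-nitrogen bond breaks and a carbon-carbon double bond becomes a single bond. The sorting looks at the changing bonds and at which of them share an atom, at nothing beyond in the molecules; the members hold up to 10 non-hydrogen atoms. Now take the two molecules in turn, and keep your eye on those four atoms. What do you have in the alkene? It is isobutene: C1 carries two methyl groups and stands double-bonded to C3, a methylene end with two hydrogens. And its partner? It is a formamide, and you read it from N5 outward: N5 carries an amino group, a hydroxyl group and C4. C4 is the carbon of the formyl group, with one hydrogen and a doubly bonded oxygen. Neither molecule carries a formal charge. The pair that comes apart is N5 and C4: N5-C4 breaks. Where does each end of that bond go? C4 finds C1, and C1-C4 forms. N5 finds C3, and C3-N5 forms. C1-C3 drops to a single bond. How many atoms make up the ring at the saddle point? Four: C1, C3, N5 and C4. You start from two molecules and end with one, and what is new in it? C1 now bears the formyl group beside its two methyl groups and C3, and C3 is a methylene between C1 and N5, which now bears C3, the amino group and the hydroxyl group. Counted from the separated molecules: electronic energies, gas phase, geometries from B3LYP-D3(BJ)/def2-SVP throughout. At B3LYP/def2-SVP this step's barrier is 51.4 kcal/mol, at B3LYP-D3(BJ)/def2-SVP 43.9 kcal/mol: a move by -7.5 kcal/mol. That move has a median of -7.1 kcal/mol in its class (217 steps computed alike) and runs from -9.3 kcal/mol to -5.9 kcal/mol in eight of ten: this step lies inside that span. Take the barrier at B3LYP/def2-SVP of a next step computed alike and add the median of its class; the barrier at B3LYP-D3(BJ)/def2-SVP should lie within 2.2 kcal/mol of that: the sum lay that near in eight of ten or more of the steps counted. Left as it stands, this step's 51.4 kcal/mol at B3LYP/def2-SVP lies 7.5 kcal/mol from its barrier at B3LYP-D3(BJ)/def2-SVP; with the median added the sum reads 44.3 kcal/mol and misses by 0.4 kcal/mol: within the allowance. This step is itself among the 217 steps counted.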